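In `COC(=O)[N-:7][N+:6](C)=[CH2:1]` the reacting chain runs C1, N6, N7. C1 is a methylene end, double-bonded to N6. N6 carries a methyl group and a formal positive charge, and N7 carries a formal negative charge and a methoxycarbonyl group, attached through its carbonyl carbon. In `C[C:3]#[C:4]CO` the reacting atoms are the two carbons of the triple bond: C3 carries a methyl group, and C4 carries a hydroxymethyl group. Neither of these two carbons bears a hydrogen. The chain has two ends, C1 and N7, and the triple bond offers two carbons, so a ring can close across them.

The product as drawn is `COC(=O)[N:7]1[N:6](C)[CH2:1][C:4](CO)=[C:3]1C`. Read atom by atom, its ring runs N7, N6, C1, C4, C3 and back to N7, which makes five ring atoms. C1-C4 is a new bond, joining the methylene end to the carbon with the hydroxymethyl group. N7-C3 is a new bond, joining the nitrogen with the methoxycarbonyl group to the carbon with the methyl group. C1-N6 drops to a single bond, and C1 stands in the ring as a methylene between N6 and C4. The C3-C4 triple bond appears as a double bond in the ring, with the methyl and hydroxymethyl groups still on its two carbons. N6 keeps its methyl group, N7 keeps its methoxycarbonyl group, and the product carries no formal charges. The hydroxyl group takes no part in the bonds that change. All of these changes belong to one step, with one saddle point between the complex of the two reactants and the ring product.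

Each number in a solvent rests on single points at the gas-phase geometries, in electronic energy at B3LYP-D3(BJ)/def2-SVP, and is set against the gas phase; the barrier is counted from the complex of the two partners; up to 0.5 kcal/mol counts as about the same. For this cycloaddition the calculation gives a barrier of 9.6 kcal/mol in the gas phase. The conductor-like model raises the barrier by 1.7 kcal/mol in acetonitrile and raises it by 0.9 kcal/mol in toluene. SMD raises the barrier by 1.7 kcal/mol in acetonitrile and raises it by 0.8 kcal/mol in toluene. Which of the two continuum models is used, the conductor-like one or SMD, moves the barrier by no more than 0.5 kcal/mol for either solvent. Charges are IAO charges. The labelled atoms as drawn are C1, N6 and N7 of the chain and C3 and C4 of the triple bond; C1-C4 and N7-C3 form at them, C1-N6 drops to a single bond, and C3-C4 is drawn as a triple bond on one side and a double bond on the other. The labelled atoms bear 0.19 e less charge, whatever its sign, at the transition state than at the reactant end of the path. In every 100 steps computed alike whose labelled atoms bear over 0.10 e less charge, signs aside, at the transition state, acetonitrile in the conductor-like model lowers the barrier in 31, raises it in 33 and leaves it about the same in 36: this step belongs to the 33 with the higher barrier; in SMD acetonitrile raises this step's barrier.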